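The question is how high the barrier of the step `Cc1cccc[n:6]1.C1CC1[CH2:5][Br:7]>>Cc1cccc[n+:6]1[CH2:5]C1CC1.[Br-:7]` stands and what its transition state looks like.

The forecaster could see the structures, the bonds that change, the level and the medium, but it could see no number of the calculation. As drawn, from left to right, this step is a Menshutkin-type alkylation of an azine at nitrogen by an alkyl halide. Partner A is `Cc1cccc[n:6]1`, which bears N6, and partner B is `[Br:7][CH2:5]C1CC1`, which bears C5 and Br7. Partner A has a six-membered ring with a methyl group on the carbon beside the ring nitrogen. Partner B has a three-membered carbon ring that carries a methylene group bearing bromine. In the step, N6-C5 forms and C5-Br7 breaks, which leaves a cation at N6 and a bromide anion.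

The forecaster expected N6 to attack C5 from the backside as bromide departed. The forecaster reasoned that the methyl group beside N6 would impede this approach. It expected the three-membered ring on C5 to help the carbon-bromine bond stretch. The forecaster judged that these two effects would roughly cancel in its estimate of the barrier. The forecaster reasoned that bond formation to nitrogen would have to pay for the departure of bromide. The forecaster concluded that the transition state would be central. The forecaster pictured C5-Br7 stretched beyond its equilibrium value and N6-C5 still longer than the final bond.

Now the answer. In the calculation, along the path the bonds change in one stage. The breaking bond comes first, with the path starting from C5-Br7 measuring 2.01 Å at the reactant end of the path. The optimised saddle point has C5-Br7 measuring 2.58 Å at the transition state, and the forecast of 2.50 Å for C5-Br7 was 0.08 Å too short, which counts as a hit. The forming bond comes next, and the path closes with N6-C5 measuring 1.49 Å at the product end of the path. The saddle point itself has N6-C5 measuring 2.40 Å at the transition state. The forecast of 2.10 Å for N6-C5 was 0.30 Å too short. The three reacting atoms N6, C5 and Br7 make an angle N6-C5-Br7 of 154° at the transition state.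

How far have the two bonds come at that point? Charges are IAO charges and bond orders are Wiberg bond orders in the IAO basis. The computed structure has a bond order of 0.21 for N6-C5 at the transition state and a bond order of 0.42 for C5-Br7. N6-C5 stands at 22% of its change in bond order, and C5-Br7 stands at 56% of its change in bond order. At the transition state, C5-Br7 is further along than N6-C5. The two forming and breaking bonds have made 39% of their change in bond order on average at the transition state. On the question of where the transition state stands on the path, the blind forecast that the transition state would be central does not hold: the transition state is early.

That leaves the energies. Barriers are counted from the complex of the two partners; unless something else is named they are given in enthalpy, in a conductor-like polarizable continuum model of acetonitrile, at B3LYP-D3(BJ)/ma-def2-SVP (with p functions on hydrogen); the geometries were optimised in that medium too. Across the whole step, the calculation gives a reaction energy of -21.1 kcal/mol in enthalpy between the minima at the two ends of the path at B3LYP-D3(BJ)/ma-def2-SVP (with p functions on hydrogen) in a conductor-like polarizable continuum model of acetonitrile. For the medium, going from the gas phase to a conductor-like polarizable continuum model of acetonitrile at B3LYP-D3(BJ)/ma-def2-SVP (with p functions on hydrogen), both on the geometries optimised in a conductor-like polarizable continuum model of acetonitrile, in electronic energy, lowers the barrier, counted from the complex of the two partners, by 7.6 kcal/mol. The height of the saddle point comes next, beginning with a 16.9 kcal/mol barrier in enthalpy above the complex of the two partners at M06-2X/def2-TZVP//B3LYP-D3(BJ)/ma-def2-SVP (with p functions on hydrogen) in a conductor-like polarizable continuum model of acetonitrile. Beside it stands a 17.5 kcal/mol barrier in enthalpy above the complex of the two partners at ωB97M-V/def2-TZVP//B3LYP-D3(BJ)/ma-def2-SVP (with p functions on hydrogen) in a conductor-like polarizable continuum model of acetonitrile. A third figure is a 17.9 kcal/mol barrier in enthalpy above the complex of the two partners at ωB97X-D/def2-TZVP//B3LYP-D3(BJ)/ma-def2-SVP (with p functions on hydrogen) in a conductor-like polarizable continuum model of acetonitrile. Last comes a 12.1 kcal/mol barrier in enthalpy above the complex of the two partners at B3LYP-D3(BJ)/ma-def2-SVP (with p functions on hydrogen) in a conductor-like polarizable continuum model of acetonitrile. The blind forecast of 22.5 kcal/mol for the barrier in enthalpy above the complex of the two partners at B3LYP-D3(BJ)/ma-def2-SVP (with p functions on hydrogen) in a conductor-like polarizable continuum model of acetonitrile was 10.4 kcal/mol too high.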